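How high is the barrier for this step on rhodium? Turn to the drawing. `[Rh+2:1]<-1<-2<-3<-4(<-[n:4]5c(cc(nc5CCC)[C@@H]5OC6(OC5)CCCCC6)-c5scc[cH:3]5)(<-[cH]5[cH-]1[cH]4[cH]2[cH]35)[O:5]C(=[O:2])C(C)(C)C>>[Rh+2:1]<-1<-2<-3<-4<-5(<-[O:5]=C([OH:2])C(C)(C)C)([c:3]6c(scc6)-c6cc(nc([n:4]56)CCC)[C@@H]5OC6(OC5)CCCCC6)<-[cH-]5[cH]1[cH]4[cH]2[cH]35` What happens here is a metalation of an aromatic carbon by rhodium, with the proton passed to a bound carboxylate. The figures ahead all come from a single source. The coordinates and energies were computed with a neural network potential, OrbMol v2. The ligands of Rh1 at the start include cyclopentadienyl and pivalate. Rh1 also carries the ring nitrogen N4 of a pyrimidine. That pyrimidine bears a thiophene on the carbon beside N4 and a propyl group on the other carbon beside N4, and further round it holds a dioxolane ring joined at a spiro centre to cyclohexane. C3 is the thiophene carbon next to the linking carbon, and it carries H3. O5 and O2 share the carboxylate carbon, which also bears a tert-butyl group, and only O5 sits on Rh1. At the start C3 is within reach of Rh1, a contact that is not drawn. As drawn, Rh1-C3 and H3-O2 form, and C3-H3 breaks. The whole is a cation with one charge, taken without a counterion. Opening the carboxylate chelate comes before this step and is not in the barrier.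

A forecaster was given a note on the starting form, the drawing and the kind of step, and no number. The forecaster reasoned that with O5 alone on the metal, O2 was free to swing toward H3, and that the contact at C3 made the start a pre-organised side-on complex, with the costly work of opening the chelate and bringing the arene in already paid. It therefore looked for a small barrier from this minimum, well below what a chelated resting state would give. It took the thiophene carbon as electron-rich and the cationic metal as strongly electrophilic, and it judged that the electron-releasing tert-butyl group made the carboxylate a slightly stronger base, while the bare cyclopentadienyl ring added little crowding and the propyl group beside N4 added little strain. For the saddle point it pictured the bond from Rh1 to C3 as nearly formed and C3-H3 as strongly stretched, with the proton about midway to O2. It judged the product, a metallacycle with a strong metal-aryl bond and the neutral acid held through O5, to lie moderately downhill.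

Now for the calculation. OrbMol v2 imitates ωB97M-V/def2-TZVPD; a small network trained at this level on like steps corrected its electronic energies. Zero-point energy is left out of the electronic energies, and a hydrogen moves in this step. Energies are gas-phase electronic energy, measured from the starting minimum. The answer to the opening question is a climb of 5.6 kcal/mol to the saddle point. The barrier is that of a single initial conformer. On the barrier the forecaster said 7.0 kcal/mol, which is 1.4 kcal/mol too high. The second minimum sits 13.6 kcal/mol below the first, and the second minimum faces a return barrier of 19.2 kcal/mol. The guess for end minus start, -6.0 kcal/mol, was 7.6 kcal/mol too high.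

The reacting centre comes next. Rh1-C3 passes from 2.50 Å in the first minimum to 2.19 Å at the transition state and to 2.02 Å in the second minimum. On Rh1-C3 at the saddle the forecaster gave 2.17 Å, which is 0.02 Å too short. C3-H3 moves from 1.08 Å in the first minimum to 1.27 Å at the saddle. On C3-H3 in the transition state the forecaster gave 1.34 Å, which is 0.07 Å too long. At the saddle point H3-O2 is 1.38 Å, in the second minimum 0.98 Å. The bonds to N4 and O5 stay drawn throughout. In the first minimum Rh1-O5 is 2.03 Å, at the transition state 2.06 Å, in the second minimum 2.14 Å. Rh1-N4 moves from 2.09 Å through 2.12 Å at the saddle point to 2.13 Å. In the end structure, Rh1, C3, the thiophene carbon beside it, the pyrimidine carbon and N4 make up a ring. The angle N4-Rh1-C3 goes from 79° in the transition state to 79° in the second minimum. The angle O5-Rh1-C3 is 99° at the transition state.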